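The bonds that have to be made stand in the drawn reaction `C/[N+:6]([CH2-:9])=[CH:5]\[C:3](C)=O.c1cc([C:8]#[CH:2])co1>>C[N:6]1[CH2:9][C:8](c2ccoc2)=[CH:2][C@H:5]1[C:3](C)=O`: C5-C2 and C9-C8, and no bond is drawn as breaking. As drawn, from left to right, this step is a 1,3-dipolar cycloaddition of an azomethine ylide to an alkyne.

Reading the two sides atom by atom, the ylide `[CH2-:9]/[N+:6](C)=[CH:5]/[C:3](C)=O` has the acetyl group on C5 and a methylene end at C9, while N6, which bears the methyl group, stands between those two carbons. In `[CH:2]#[C:8]c1ccoc1` the triple bond C2-C8 has its terminal hydrogen on C2, and C8 holds the furan ring. That bond is drawn as a double bond, and the ylide's C5-N6 double bond drops to a single bond, in the product `C[C:3](=O)[C@@H:5]1[CH:2]=[C:8](c2ccoc2)[CH2:9][N:6]1C`. There C2 is joined to C5, and C8, still holding the furan ring, is joined to C9. The atoms C5, C2, C8, C9 and N6 make up a five-membered ring in that drawn product, and the acetyl group stays on C5.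

The saddle point and the minima on both sides were optimised at B3LYP-D3(BJ)/def2-SVP, and the other levels in this discussion are single points on those structures. The transition state has the acetyl carbonyl group s-cis to the reacting C5-N6 double bond. What follows concerns this one saddle point and passes no verdict on any level. Two questions stay open. What does leaving the level of the optimisation do to the barrier? And how high is the barrier at each level? Unless the sentence names something else, read every energy as electronic energy at B3LYP-D3(BJ)/def2-SVP in the gas phase and every barrier as measured from the separated molecules.

The shifts come first, taken one level at a time, with the two basis sets of one functional side by side. Set against B3LYP-D3(BJ)/def2-SVP, M06-2X/def2-TZVP//B3LYP-D3(BJ)/def2-SVP raises the barrier, counted from the separated molecules, by 3.4 kcal/mol; both barriers are in electronic energy in the gas phase. Next in line, set against B3LYP-D3(BJ)/def2-SVP, ωB97X-D/6-311+G(d,p)//B3LYP-D3(BJ)/def2-SVP raises the barrier, counted from the separated molecules, by 3.0 kcal/mol; both barriers are in electronic energy in the gas phase. Then, set against B3LYP-D3(BJ)/def2-SVP, ωB97X-D/def2-TZVP//B3LYP-D3(BJ)/def2-SVP raises the barrier, counted from the separated molecules, by 4.2 kcal/mol; both barriers are in electronic energy in the gas phase. Last, set against B3LYP-D3(BJ)/def2-SVP, PBE0-D3(BJ)/def2-SVP//B3LYP-D3(BJ)/def2-SVP lowers the barrier, counted from the separated molecules, by 1.5 kcal/mol; both barriers are in electronic energy in the gas phase.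

Those are differences, and the barriers themselves stand in the same order of levels. On the optimised structures, the calculation gives a barrier of 3.1 kcal/mol in electronic energy above the separated molecules at B3LYP-D3(BJ)/def2-SVP in the gas phase. The first single point yields a barrier of 6.5 kcal/mol in electronic energy above the separated molecules at M06-2X/def2-TZVP//B3LYP-D3(BJ)/def2-SVP in the gas phase. Next comes a barrier of 6.1 kcal/mol in electronic energy above the separated molecules at ωB97X-D/6-311+G(d,p)//B3LYP-D3(BJ)/def2-SVP in the gas phase. Beside it stands a barrier of 7.3 kcal/mol in electronic energy above the separated molecules at ωB97X-D/def2-TZVP//B3LYP-D3(BJ)/def2-SVP in the gas phase. The last level carries two figures, a barrier of 1.6 kcal/mol in electronic energy above the separated molecules at PBE0-D3(BJ)/def2-SVP//B3LYP-D3(BJ)/def2-SVP in the gas phase and a barrier of 8.2 kcal/mol in electronic energy above the complex of the two partners at PBE0-D3(BJ)/def2-SVP//B3LYP-D3(BJ)/def2-SVP in the gas phase. The depth of the complex is no sharp number here: in a double-zeta basis close partners borrow each other's basis functions, and that lowers both the complex and the transition state by a few kcal/mol against the separated molecules.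

And how do the two ends of the step lie at these levels? The optimised structures have a reaction energy that comes to -71.9 kcal/mol in electronic energy between the separate, relaxed molecules of the two sides at B3LYP-D3(BJ)/def2-SVP in the gas phase. The first single point brings a reaction energy that comes to -70.4 kcal/mol in electronic energy between the separate, relaxed molecules of the two sides at M06-2X/def2-TZVP//B3LYP-D3(BJ)/def2-SVP in the gas phase. Then comes a reaction energy that comes to -76.8 kcal/mol in electronic energy between the separate, relaxed molecules of the two sides at ωB97X-D/6-311+G(d,p)//B3LYP-D3(BJ)/def2-SVP in the gas phase, and beside it stands a reaction energy that comes to -75.4 kcal/mol in electronic energy between the separate, relaxed molecules of the two sides at ωB97X-D/def2-TZVP//B3LYP-D3(BJ)/def2-SVP in the gas phase. The last level closes the series with a reaction energy that comes to -82.1 kcal/mol in electronic energy between the separate, relaxed molecules of the two sides at PBE0-D3(BJ)/def2-SVP//B3LYP-D3(BJ)/def2-SVP in the gas phase.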